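`O=C1CC[N+:4](=[CH2:8])[N-:5]1.C/[CH:7]=[CH:9]/CO`

All right, we begin with the drawing. One molecule is a five-membered ring in which N4 carries the positive formal charge and a methylene end, C8, while its ring neighbour N5 carries the negative charge and is bonded to the carbonyl carbon. The other molecule has a double bond between C7, which bears a methyl group, and C9, which bears a hydroxymethyl group. We write the step out in full: `O=C1CC[N+:4](=[CH2:8])[N-:5]1.C/[CH:7]=[CH:9]/CO>>C[C@@H:7]1[N:5]2C(=O)CC[N:4]2[CH2:8][C@H:9]1CO`. The step drawn here, read from left to right, is a 1,3-dipolar cycloaddition of an azomethine imine to an alkene. Two bonds form, C8-C9 and N5-C7. C8-N4 drops to a single bond, and so does C9-C7. The product has two fused five-membered rings.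

The transition state we are looking at has the endo shape. The saddle point and the minima on both sides were optimised at B3LYP-D3(BJ)/def2-SVP, and every other level is a single point on those structures. The setting, unless another is named: electronic energy, B3LYP-D3(BJ)/def2-SVP, the gas phase, with a barrier measured from the separated molecules. How high is the barrier at each level, and how far does each level differ from the geometry's own?

We start with a change of basis set alone. With B3LYP-D3(BJ)/def2-SVP as the reference, B3LYP-D3(BJ)/6-31G(d)//B3LYP-D3(BJ)/def2-SVP moves the barrier, counted from the separated molecules, by no more than 0.1 kcal/mol, in electronic energy in the gas phase: the two values count as about the same. The next level keeps that basis set. With B3LYP-D3(BJ)/def2-SVP as the reference, B3LYP/6-31G(d)//B3LYP-D3(BJ)/def2-SVP gives a barrier, counted from the separated molecules, that is 10.0 kcal/mol higher, in electronic energy in the gas phase. Two further levels keep the basis set of the geometry's level and bring other functionals. With B3LYP-D3(BJ)/def2-SVP as the reference, PBE0-D3(BJ)/def2-SVP//B3LYP-D3(BJ)/def2-SVP gives a barrier, counted from the separated molecules, that is 1.3 kcal/mol lower, in electronic energy in the gas phase. With B3LYP-D3(BJ)/def2-SVP as the reference, ωB97X-D/def2-SVP//B3LYP-D3(BJ)/def2-SVP gives a barrier, counted from the separated molecules, that is 2.0 kcal/mol higher, in electronic energy in the gas phase. The last level brings both a new functional and a new basis set. With B3LYP-D3(BJ)/def2-SVP as the reference, M06-2X/def2-TZVP//B3LYP-D3(BJ)/def2-SVP gives a barrier, counted from the separated molecules, that is 7.0 kcal/mol higher, in electronic energy in the gas phase.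

Now we put the barriers themselves on the board, in the same order. Our reference is a barrier of 5.2 kcal/mol above the separated molecules, in electronic energy at B3LYP-D3(BJ)/def2-SVP in the gas phase. Beside it we write a barrier of 5.3 kcal/mol above the separated molecules, in electronic energy at B3LYP-D3(BJ)/6-31G(d)//B3LYP-D3(BJ)/def2-SVP in the gas phase. The next entry is a barrier of 15.2 kcal/mol above the separated molecules, in electronic energy at B3LYP/6-31G(d)//B3LYP-D3(BJ)/def2-SVP in the gas phase. Then comes a barrier of 3.9 kcal/mol above the separated molecules, in electronic energy at PBE0-D3(BJ)/def2-SVP//B3LYP-D3(BJ)/def2-SVP in the gas phase. After that we have a barrier of 7.2 kcal/mol above the separated molecules, in electronic energy at ωB97X-D/def2-SVP//B3LYP-D3(BJ)/def2-SVP in the gas phase. The last entry is a barrier of 12.2 kcal/mol above the separated molecules, in electronic energy at M06-2X/def2-TZVP//B3LYP-D3(BJ)/def2-SVP in the gas phase.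

What about the two ends of the path? What does the reaction energy come to at each of these levels? We keep the same order and start from a reaction energy of -47.3 kcal/mol between the separate, relaxed molecules of the two sides, in electronic energy at B3LYP-D3(BJ)/def2-SVP in the gas phase. Beside it stands a reaction energy of -46.2 kcal/mol between the separate, relaxed molecules of the two sides, in electronic energy at B3LYP-D3(BJ)/6-31G(d)//B3LYP-D3(BJ)/def2-SVP in the gas phase. The next entry is a reaction energy of -36.8 kcal/mol between the separate, relaxed molecules of the two sides, in electronic energy at B3LYP/6-31G(d)//B3LYP-D3(BJ)/def2-SVP in the gas phase. Then comes a reaction energy of -56.4 kcal/mol between the separate, relaxed molecules of the two sides, in electronic energy at PBE0-D3(BJ)/def2-SVP//B3LYP-D3(BJ)/def2-SVP in the gas phase. After that we have a reaction energy of -56.2 kcal/mol between the separate, relaxed molecules of the two sides, in electronic energy at ωB97X-D/def2-SVP//B3LYP-D3(BJ)/def2-SVP in the gas phase. The board closes with a reaction energy of -45.2 kcal/mol between the separate, relaxed molecules of the two sides, in electronic energy at M06-2X/def2-TZVP//B3LYP-D3(BJ)/def2-SVP in the gas phase.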